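A: Start from the drawing, `C[C:7](=[CH2:5])[O:9][CH2:3]/[CH:1]=[CH:4]/C1CC1`. O9 links two pieces. On one side it is bonded to C7, which carries a methyl group and a double bond to the methylene carbon C5. On the other side it is bonded to the methylene carbon C3, then come C1 and C4, joined by a double bond, and C4 bears a cyclopropyl ring.

B: And the product?

A: `C[C:7]([CH2:5][C@@H:4](C1CC1)[CH:1]=[CH2:3])=[O:9]`. C5-C4 forms and O9-C3 breaks. C7-O9 rises to a double bond, C3-C1 rises to a double bond, C5-C7 drops to a single bond, and C1-C4 drops to a single bond. The cyclopropyl ring and the methyl group stay as drawn.

B: Which atoms take part at the saddle point?

A: C5, C7, O9, C3, C1 and C4, a ring of six atoms, in the boat shape.

B: What would someone say from the structures alone?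

A: The forecaster reasoned that the six atoms rearrange in one pericyclic event with no intermediate. The forecaster thought that the boat should cost a penalty on top of a typical chair barrier. It reasoned that the methyl group on C7 would trim the barrier somewhat. The forecaster argued that the methyl group and the cyclopropyl group should both push toward a dissociative transition state, so that breaking would lead over making. The forecaster judged that a strongly exothermic step should not have a late transition state, and it concluded that the position would be central.

B: Then follow the path. What are the conventions?

A: For the energies, what follows is electronic energy at B3LYP-D3(BJ)/def2-SVP in the gas phase wherever nothing else is named, with each barrier counted from the minimum at the reactant end of the path. For the bonds, bond orders are Wiberg bond orders in the IAO basis.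

B: Where do the two sigma bonds stand at the start of the stretch?

A: Look at the gap between the two carbon ends and at the ether bond: 1% into the stretch of the path in which the bonds change, the electronic energy at B3LYP-D3(BJ)/def2-SVP in the gas phase stands at 15.0 kcal/mol above the minimum at the reactant end of the path; C5-C4 is 2.76 Å long (bond order 0.03), O9-C3 is 1.49 Å long (0.86).

B: Next I would ask for the top of the profile.

A: The climb comes out as a barrier of 28.9 kcal/mol in electronic energy above the minimum at the reactant end of the path at B3LYP-D3(BJ)/def2-SVP in the gas phase. On the same geometries, the second level yields a barrier of 34.8 kcal/mol in electronic energy above the minimum at the reactant end of the path at ωB97M-V/def2-TZVP//B3LYP-D3(BJ)/def2-SVP in the gas phase.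

B: And the height against the forecast?

A: The blind forecast of 32.0 kcal/mol for the barrier in electronic energy above the minimum at the reactant end of the path at B3LYP-D3(BJ)/def2-SVP in the gas phase was 3.1 kcal/mol too high.

B: Where on the stretch is that top?

A: The transition state comes at 41% of the stretch of the path in which the bonds change. As to position, the blind forecast that the transition state would be central holds: judged by how far the bond changes have come, the transition state is central.

B: Now the product side. What do the same two bonds look like there?

A: Watch the new carbon-carbon contact and the old ether link again: 77% into the stretch of the path in which the bonds change, the electronic energy at B3LYP-D3(BJ)/def2-SVP in the gas phase stands at 16.0 kcal/mol above the minimum at the reactant end of the path; C5-C4 is 1.99 Å long (bond order 0.72), O9-C3 is 2.35 Å long (0.07).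

B: What about the sequence of the two?

A: Two markers speak to it: O9-C3 is half changed at 34% of the stretch of the path in which the bonds change, and C5-C4 is half changed at 57% of that stretch. The sequence: the blind forecast that O9-C3 would change before C5-C4 along the path holds: along the path O9-C3 changes before C5-C4.

B: How many stages does the path have?

A: On the number of stages, the forecast that the path would run in one stage holds: the path has a single stage.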